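How high is the barrier of the step `C[CH:2]=[C:9]=O.N[C:3](O)=[O:5]>>C[CH:2]1[O:5][C:3](N)(O)[C:9]1=O`, and what does its transition state look like?

The forecaster could see no number of the calculation. It could see the structures, the bonds that change, the level and the medium. Partner A is `C[CH:2]=[C:9]=O`, which bears C2 and C9, and partner B is `N[C:3](=[O:5])O`, which bears C3 and O5. The two new bonds are C9-C3 and C2-O5, while C2-C9 and C3-O5 each drop to a single bond. In the product, C2, O5, C3 and C9 make up a four-membered ring. The methyl group stays on C2, C3 carries the amino and hydroxy groups, and C9 keeps its oxygen outside the ring.

The forecaster reasoned that C9 would normally take a carbonyl oxygen and that C2 would be the nucleophilic end. The drawn product pairs the atoms the other way, with C9 on C3 and C2 on O5. The forecaster judged C3 to be an electrophilic centre as well, so it expected poor electronic complementarity. It thought that the amino group on C3 would dampen that electrophilicity further. It concluded that the barrier should stand above that of the opposite pairing. The forecaster expected C9-C3 to be the tighter contact at the transition state, because that contact would involve the more polarizable centres. It expected a looser contact for C2-O5. The forecaster reasoned that both contacts would be shorter than a non-bonded separation yet longer than their final lengths, and it judged that the transition state would be central.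

Energies come next, and energies are given in electronic energy at B3LYP-D3(BJ)/def2-SVP in the gas phase, unless something else is named, and a barrier is counted from the complex of the two partners. The calculation gives an 88.4 kcal/mol barrier in electronic energy above the complex of the two partners at M06-2X/def2-TZVP//B3LYP-D3(BJ)/def2-SVP in the gas phase. Next comes an 85.2 kcal/mol barrier in electronic energy above the complex of the two partners at ωB97M-V/def2-TZVP//B3LYP-D3(BJ)/def2-SVP in the gas phase. The convention of this answer yields an 83.4 kcal/mol barrier in electronic energy above the complex of the two partners at B3LYP-D3(BJ)/def2-SVP in the gas phase, and the blind forecast of 40.0 kcal/mol for the barrier in electronic energy above the complex of the two partners at B3LYP-D3(BJ)/def2-SVP in the gas phase lies 43.4 kcal/mol under the calculated value. Between the two ends of the path stands a 22.1 kcal/mol reaction energy in electronic energy between the minima at the two ends of the path at B3LYP-D3(BJ)/def2-SVP in the gas phase.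

What do the two partners pay and offer at the saddle point? On the cost side, the electronic distortion energy of partner B at B3LYP-D3(BJ)/def2-SVP in the gas phase, 27.9 kcal/mol, is larger than that of partner A, 24.8 kcal/mol. On the orbital side, the gap from the HOMO of partner A to the LUMO of partner B at B3LYP-D3(BJ)/def2-SVP, 7.5 eV, is larger than the gap from the HOMO of partner B to the LUMO of partner A at B3LYP-D3(BJ)/def2-SVP, 6.5 eV.

The saddle point itself has a single imaginary frequency of 1233i cm-1, and along the path the bonds change in one stage. For the carbon-carbon contact, the optimised structure has a C9-C3 distance of 1.88 Å at the transition state, and the forecast of 2.00 Å for C9-C3 is 0.12 Å longer than the calculated value and counts as a hit. The carbon-oxygen contact comes with a C2-O5 distance of 2.12 Å, and the forecast of 2.20 Å for C2-O5 is 0.08 Å longer than the calculated value and counts as a hit. The finished ring has a C9-C3 distance of 1.56 Å at the product end of the path and a C2-O5 distance of 1.45 Å.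

For the bonds themselves, bond orders are Wiberg bond orders in the IAO basis and charges are IAO charges. The bond order of C9-C3 at the transition state, 0.43, is larger than that of C2-O5, 0.23. The two bonds that lose order stand at a C2-C9 bond order of 1.19 at the transition state and a C3-O5 bond order of 1.19. C9-C3 has made 50% of its change in bond order, and C2-O5 has made 25% of its change in bond order. The two forming bonds have made 38% of their change in bond order on average. Across the ring, partner A has given up 0.19 e of charge at the transition state, and partner B has taken up 0.19 e of charge at the transition state. The blind forecast that the transition state would be central does not hold: the saddle point is early.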